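Begin with what stays put. Every bond in this molecule survives the step, the start and the end are drawn alike, and each ring keeps its atoms and its substituents. Here is the molecule: `[cH:3]1ccc2[c:4]([s:10]cc2-c2ccccc2)[c:1]1-[c:7]1[cH:9]ncc[c:5]1[CH3:8]`. Walk through it ring by ring. A phenyl group hangs on the thiophene ring of a benzothiophene, at the carbon beside the ring fusion. S10 sits in that thiophene ring and is bonded to C4, a fusion carbon. On the benzene ring of the same unit you find C1, which is bonded to C4 and to C3. From C1 a single bond runs to C7 of a pyridine ring, whose nitrogen is bonded to C9. A neural network potential named OrbMol v2 supplied both energies and geometries.

What moves here? Hold the benzothiophene still in your mind, phenyl group included, and let the pyridine ring swing at C7-C1, carrying its methyl group along. The step is the passage of two linked aromatic rings through a common plane. Which atoms guard that bond? Around C7-C1, C4 belongs to a fused ring, C3 bears a hydrogen, C5 bears a methyl group and C9 bears a hydrogen. Keep S10 in view as well, one bond beyond C4. Who meets whom on the way through? In the flat form C5 lines up with C3, and C9 with C4.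

The drawing leaves three things open. How far apart do the ring planes stand at each point? How tightly do the neighbours meet? What does the passage cost in energy? The potential mimics ωB97M-V in def2-TZVPD.

Take the first question. The angle between the two ring planes reads 1° at the saddle point, against about 80° at the start and about 70° at the end. The torsion angle C5-C7-C1-C4 is -179° at the transition state. Now turn to the neighbours. Where C5 passes C3, the nearest approach is H8···H3 at 1.92 Å. At the transition state, where C9 meets C4, H9···S10 is down to 2.17 Å. What happens to the bond you are turning about? C7-C1 runs from 1.49 Å through 1.51 Å at the saddle to 1.49 Å. And the angle at C7? The angle C9-C7-C1 reads 119° in the transition structure, against 120° at the start and 119° at the end.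

That leaves the third question. Gas-phase electronic energy is meant, measured from the first minimum. Going from the start to the saddle point costs a barrier of 14.2 kcal/mol. A single starting conformer underlies the barrier. How do the two minima compare? The end minus the start is 0.6 kcal/mol, too little to call one the lower. Only this passage was computed, not the one that brings C5 past C4.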